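The bonds to be made and broken carry their atom labels in this drawing: `FC(F)(F)[C:3]([CH:7]=[CH2:9])=[N+:8]=[N-:1]>>FC(F)(F)[C:3]1=[CH:7][CH2:9][N:1]=[N:8]1`. The step drawn here, read from left to right, is a 1,5-electrocyclisation of a vinyldiazo compound to a 3H-pyrazole. C9-N1 is the one bond that has to be made, and none has to be broken outright. The reactant is an open chain. C3 is the diazo carbon, doubly bonded to N8, and N8 is doubly bonded to the terminal N1; N8 carries the positive formal charge and N1 the negative one. C3 also bears the trifluoromethyl group and the vinyl group, whose inner carbon is C7 and whose methylene end is C9. C9-N1 closes a five-membered ring of C3, C7, C9, N1 and N8, and the product has no formal charges. C9-C7 and C3-N8 drop to single bonds, and C7-C3 rises to a double bond. Geometries from B3LYP-D3(BJ)/def2-SVP; on them electronic energies in the gas phase, barriers from the reactant at its lowest located minimum. This step's barrier reads 26.3 kcal/mol at B3LYP/def2-SVP and 25.9 kcal/mol at B3LYP-D3(BJ)/def2-SVP, a move by -0.4 kcal/mol. That move has a median of -0.3 kcal/mol in its class (65 steps computed alike) and runs from -0.7 kcal/mol to -0.1 kcal/mol in eight of ten: this step lies inside that span. A small median move, -0.3 kcal/mol: the allowance is what to mind; what carries over to a next step computed alike is the barrier at B3LYP/def2-SVP plus the class's median, with an allowance of 0.4 kcal/mol, as an estimate of the barrier at B3LYP-D3(BJ)/def2-SVP: in the class itself that held for eight of ten or more of the steps. Taken as it is, this step's barrier at B3LYP/def2-SVP misses the one at B3LYP-D3(BJ)/def2-SVP by 0.4 kcal/mol; the sum with the median, 26.0 kcal/mol, is 0.1 kcal/mol off, within the allowance. This step is one of the 65 steps counted.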